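In the reaction `c1ccc(O[C@@H:6]([C:2]#[CH:7])[O:1][CH:8]=[CH2:9])cc1>>c1ccc(O[CH:6]=[C:2]=[CH:7][CH2:9][CH:8]=[O:1])cc1`, a phenoxy group and a hydrogen sit on C6, and the two remaining positions of that carbon carry an ethynyl group and the oxygen O1 of a vinyl ether. As drawn, from left to right, this step is a propargyl Claisen-type [3,3]-sigmatropic rearrangement to an allene. The reactant is a single open-chain molecule with one benzene ring, and that ring stands outside the reacting atoms: its oxygen is bonded to C6 on both sides of the arrow. C6 carries two oxygens in the reactant, the phenoxy oxygen and O1. The alkyne is terminal: C2 is bonded to C6, and C7 at the other end of the triple bond bears one hydrogen. The vinyl group on O1 runs from C8, which bears one hydrogen, to the methylene end C9. One bond forms and one breaks. C9-C7 forms, joining the methylene end to the alkyne terminus, and O1-C6 breaks, parting the vinyl oxygen from the carbon that keeps the phenoxy group. The other four bonds change order: C8-O1 rises to a double bond, C9-C8 drops to a single bond, C6-C2 rises to a double bond, and the triple bond C2-C7 becomes a double bond. At the saddle point the reacting atoms form a ring of six atoms. In the product `[O:1]=[CH:8][CH2:9][CH:7]=[C:2]=[CH:6]Oc1ccccc1`, C6 bears the phenoxy group and a hydrogen at one end of the allene, and the methylene C9 links C7 to the aldehyde carbon C8. The geometries come from B3LYP-D3(BJ)/def2-SVP; the barriers, electronic energies in the gas phase, count from the reactant at its lowest located minimum. -1.7 kcal/mol: by so much this step's barrier moves from B3LYP/def2-SVP, 28.3 kcal/mol, to B3LYP-D3(BJ)/def2-SVP, 26.6 kcal/mol. Its class, 112 steps computed alike, has a median of -2.3 kcal/mol for that change, with eight of ten from -3.9 kcal/mol to -1.1 kcal/mol: this step lies inside that span. For a next step of this class computed alike: add the class's median to the barrier at B3LYP/def2-SVP and allow for 1.6 kcal/mol: in eight of ten or more of these steps the sum lay that near the barrier at B3LYP-D3(BJ)/def2-SVP. For this step too the sum came within the allowance: 26.0 kcal/mol, 0.6 kcal/mol from its barrier at B3LYP-D3(BJ)/def2-SVP; with nothing added the two barriers lie 1.7 kcal/mol apart; this step is one of the 112 steps counted.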